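`c12c(cccc1)c(S(=O)([N:5]1[CH2:1][C@H:3]([N:4]([CH2:2][CH2:7]1)C(C1CCCCC1)=O)[c:6]1ccccc1)=O)ccc2`

We begin with the ring that moves, the chain C2-C7-N5-C1-C3-N4, which closes on itself through the bond from N4 back to C2. Here is the whole molecule on the board: `c12c(cccc1)c(S(=O)([N:5]1[CH2:1][C@H:3]([N:4]([CH2:2][CH2:7]1)C(C1CCCCC1)=O)[c:6]1ccccc1)=O)ccc2`. The step is a piperazine ring leaving its chair. Every bond stays in place, and the start and the end are drawn alike; the motion lives in the torsions around the ring bonds. OrbMol v2 (a neural network potential) yielded both geometries and energies.

Now we read the groups on that ring. N4 and N5 face each other across it, with C3 and C1 along one side and C2 and C7 along the other. N4 carries a carbonyl group, and that carbonyl holds a cyclohexane ring, which makes N4 an amide nitrogen. N5 carries a sulfonyl group, and the sulfur holds a naphthalene, which makes N5 a sulfonamide nitrogen. C3 is the stereocentre, and it bears a phenyl ring through C6. The methylene carbons C1, C2 and C7 carry only hydrogen. The phenyl on C3 and the carbonyl on N4 stand on neighbouring ring atoms, and the sulfonyl on N5 stands between C1 and C7.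

The drawing leaves several things open, and we write them up. Does the phenyl on C3 stand axial or equatorial at the start? Is that chair the lower one of the pair? What shape does the ring reach at the end? Does N4 stay flat while the ring moves, and does N5 stay pyramidal? How high is the saddle point, and where does the end lie against the start?

We take the answers in order. In the chair, C6 on C3 is axial. The path starts from this chair, which need not be the lower one. From the chair the ring moves to a twist-boat. The ring nitrogens come next. The sum of the three bond angles at N4 moves from about 360° through 358° at the saddle point to about 360°. In the chair the total of the bond angles around N5 is about 355°, at the saddle point 350°, in the twist-boat about 360°.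

Now the energies go on the board, from the start through the saddle point to the end. The measure is gas-phase electronic energy, from the first minimum. The path climbs to a saddle point 8.3 kcal/mol above the start. The barrier rests on one initial conformer. The end lies 1.9 kcal/mol above the start. The potential was built to copy ωB97M-V/def2-TZVPD. We also write down a return barrier of 6.4 kcal/mol. The opposite chair lies beyond this step and was left out.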